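How high is the barrier of this reaction between a nitrile oxide and a fluorinated quinone, and how far does that number differ from one setting to another?

Let us start with what the drawing itself tells you, before any energy comes in. Here is the reaction: `CC[C:8]#[N+:6][O-:2].O=C1C=C(F)C(=O)[CH:1]=[CH:3]1>>CC[C:8]1=[N:6][O:2][C@@H:3]2C(=O)C=C(F)C(=O)[C@H:1]12`. On the left stands a chain of three atoms, C8, N6 and O2. An ethyl group sits on C8, and a triple bond joins C8 to N6. N6 bears a formal positive charge, and O2, at the end of the chain, bears a formal negative charge. The other partner is a six-membered ring with two carbonyl groups facing each other across it. Two ring double bonds lie between those carbonyl groups. One of them carries a fluorine on one of its carbons, and the other joins C1 and C3. Each of C1 and C3 bears one hydrogen and sits next to a carbonyl carbon. The fluorine stands two ring bonds away from C1, on the far side of the carbonyl carbon bonded to C1. The carbonyl carbon bonded to C3 leads on to a ring carbon that bears hydrogen.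

Now read the right-hand side atom by atom. Two bonds form in this step: C8-C1 and O2-C3. The two ends of the chain thus attach to the two ends of the ring double bond, C8 to the carbon two bonds from the fluorine and O2 to C3. The product has a five-membered ring of C8, N6, O2, C3 and C1, fused to the six-membered ring along C1-C3. The ethyl group stays on C8, and C1 and C3 each keep their hydrogen. The fluorine-bearing double bond and both carbonyl groups stand on the right as they do on the left. How high the path runs between these two ends is a matter for the calculation.

Energies are electronic, at B3LYP-D3(BJ)/def2-SVP; the barrier is counted from the complex of the two partners; each number in a solvent rests on single points at the gas-phase geometries and is set against the gas phase; 0.5 kcal/mol or less counts as about the same. The calculation gives this step a barrier of 13.9 kcal/mol in the gas phase. The reacting atoms at that saddle point form a ring of five atoms. For acetonitrile, the conductor-like model lowers the barrier by 0.1 kcal/mol; SMD raises it by 0.1 kcal/mol: both count as about the same as in the gas phase. For toluene, the conductor-like model lowers the barrier by 0.1 kcal/mol; SMD raises it by 0.6 kcal/mol: the first counts as about the same as in the gas phase. Acetonitrile and toluene leave the barrier about where the other does, 0.0 kcal/mol apart, both in the conductor-like model. The charges are IAO charges. The labelled atoms are C8, N6 and O2 of the chain and C1 and C3 of the six-membered ring; at them C8-C1 and O2-C3 form, C8-N6 drops to a double bond and C1-C3 drops to a single bond. Signs aside, the labelled atoms bear 0.11 e less charge at the transition state than at the reactant end of the path. Of every 100 steps computed alike whose labelled atoms bear over 0.10 e less charge, signs aside, at the transition state, acetonitrile in the conductor-like model lowers the barrier in 31, leaves it about the same in 36 and raises it in 33: this step is one of the 36 with about the same barrier; in SMD acetonitrile leaves this step's barrier about the same.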